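`[CH2:1]=[N+:4]=[N-:7].CC/[CH:3]=[CH:5]/[N+](=O)[O-]>>CC[C@H:3]1[CH2:1][N:4]=[N:7][C@@H:5]1[N+](=O)[O-]`

`[CH2:1]=[N+:4]=[N-:7].CC(C)(C)/[CH:3]=[CH:5]/[N+](=O)[O-]>>CC(C)(C)[C@@H:3]1[CH2:1][N:4]=[N:7][C@H:5]1[N+](=O)[O-]`

Read from left to right, both reactions drawn here are of one class: each is a 1,3-dipolar cycloaddition of a diazo compound to an alkene.

One group separates these two drawings: C3 carries an ethyl group in the ethyl member and a tert-butyl group in the tert-butyl member. Everything else in the drawings is shared. One partner is diazomethane, a three-atom chain of C1, N4 and N7, with C1 as a methylene end and N7 as the terminal nitrogen. The other partner is a trans nitroalkene: C3 and C5 are joined by a double bond, and C5 carries the nitro group. Two bonds form in each member, C1-C3 and N7-C5. C1-N4 drops to a single bond, and C3-C5 drops to a single bond. No atom leaves, so each product holds every atom of both partners. The swapped group stands directly on a reacting atom: C3 gains a bond to C1 and keeps its ethyl or tert-butyl group. Each product is a five-membered ring running through C3, C1, N4, N7 and C5, with a nitrogen-nitrogen double bond in it. That ring has two stereocentres, at C3 and C5.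

The zero of both barriers is the separated molecules; a gap is called only where it is larger than 1.0 kcal/mol; no structure is optimised anew for either level: the geometries are those of B3LYP-D3(BJ)/def2-SVP; the barriers are told in electronic energy, in the gas phase.

At B3LYP/def2-SVP the calculation gives 13.6 kcal/mol for the ethyl member and 16.0 kcal/mol for the tert-butyl member; between the two lies a gap of 2.4 kcal/mol, the ethyl member being the lower.

The ethyl member comes to a barrier of 7.1 kcal/mol at B3LYP-D3(BJ)/def2-SVP, the tert-butyl member to one of 7.6 kcal/mol, a gap of 0.5 kcal/mol: too close to call.

The barriers move by -6.5 kcal/mol for the ethyl member and by -8.4 kcal/mol for the tert-butyl member between B3LYP/def2-SVP and B3LYP-D3(BJ)/def2-SVP; the gap between the two, counted as the tert-butyl member's barrier less the ethyl member's, changes from +2.4 kcal/mol to +0.5 kcal/mol, by 1.9 kcal/mol.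

With 122 pairs of 139 reactions of this class counted, a gap moves by 0.5 kcal/mol in the median where a barrier moves by 7.0 kcal/mol (sizes alone), and by 1.1 kcal/mol or less in eight pairs of ten; 102 of the pairs have a gap that is called at B3LYP/def2-SVP: at B3LYP-D3(BJ)/def2-SVP the order is kept in 97 of these, turned round in none and too close to call in 5; this pair is among those counted.

With a further pair of the class in view, the gap at B3LYP/def2-SVP carries over to B3LYP-D3(BJ)/def2-SVP as it is, within 1.1 kcal/mol in eight cases of ten; a barrier by itself moves by 7.0 kcal/mol in the median, at least twice as far as a gap (0.5 kcal/mol); what is counted is how the change of level carries through a pair, not the error of either level.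

For this pair the gap's move is 1.9 kcal/mol: beyond the 1.1 kcal/mol of eight in ten; and the order that is called at B3LYP/def2-SVP cannot be called at B3LYP-D3(BJ)/def2-SVP.

How often such an estimate holds was counted on some computed cases of the class; for further cases it may hold less often.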